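On seeing the structures, the forecaster thought of a four-centre group transfer. Let us put the reactant on the board, `O=[CH:5][C@:4]1([CH2:8][OH:7])CN1`, and beside it the whole step, `O=[CH:5][C@:4]1([CH2:8][OH:7])CN1>>C1N[C:4]1=[CH2:8].O=[CH:5][OH:7]`. We read off the drawing what has to change. The hydroxyl oxygen O7 sits on the methylene carbon C8, and C8 sits on the ring carbon C4, which also carries the formyl carbon C5. In the products O7 is bonded to C5, so O7-C5 forms. C4-C5 breaks and O7-C8 breaks. What remains of the aziridine has C8-C4 drawn as a double bond outside the ring, `[CH2:8]=[C:4]1CN1`, and the other product is `O=[CH:5][OH:7]`. The reacting atoms O7, C8, C4 and C5 close a ring of four atoms at the transition state.

Now the forecaster's argument. The forecaster reasoned that a four-centre exchange of this kind has no good orbital arrangement for keeping all the changes in one event. It expected poor overlap in a nearly square array of one forming and two breaking bonds, and it expected a high intrinsic barrier from that. The forecaster argued that the alkene outside the three-membered ring would be costly to build, and that this cost should push the transition state up. The forecaster judged the formyl carbon to be electrophilic, so that the attack of the oxygen on it should be welcome. The forecaster pictured a transition state in the middle between the two sides. It expected the carbon-carbon bond to be stretched a good deal. It thought that the breaking carbon-oxygen bond would stay somewhat shorter than that one, since it expected the release of the oxygen from the methylene carbon to come after the attack on the carbonyl.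

With that on the board, we turn to the calculation.

The data set of Grambow, Pattanaik and Green gives the saddle point and the energies at ωB97X-D3/def2-TZVP: enthalpies in the gas phase, each side as the set optimised it, the molecules of a side together as one complex. Ours, at B3LYP-D3(BJ)/def2-SVP on the set's geometries, are the bond orders (Wiberg, IAO basis), the IAO charges and any energy named at that level. The set checked that the motion of the imaginary mode fits the bonds that change, and it reports no path followed down from the saddle point.

We look at the geometry of the four-membered ring before any energy. In the reactant we have C4-C5 at 1.49 Å in the reactant and O7-C8 at 1.40 Å. The saddle point shows O7-C5 at 1.53 Å and C4-C5 at 1.75 Å and O7-C8 at 2.04 Å at the transition state. The guess that O7-C8 would stay shorter than C4-C5 does not hold. For the new bond the product side gives O7-C5 at 1.33 Å in the products' complex. The vibrational analysis gives a single imaginary frequency of 721i cm-1.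

Next we ask how far each bond has come in bond order. At the saddle point the calculation gives a bond order of 0.73 for O7-C5 at the transition state and a bond order of 1.27 for C8-C4. On the two breaking bonds: the bond order of C4-C5 at the transition state, 0.57, is larger than that of O7-C8, 0.29. As shares of the whole change: O7-C5 has made 65% of its change in bond order at the transition state, C4-C5 has made 43% of its change in bond order, and O7-C8 has made 71% of its change in bond order. By this measure the release of the oxygen is slightly ahead of the attack, where the forecaster expected it to come after. On the average of the three: the three forming and breaking bonds have made 59% of their change in bond order on average.

A word on charge at the two atoms that make the new bond. For the formyl carbon the calculation gives 0.25 e on C5 in the reactant and 0.33 e on C5 at the transition state. For the oxygen it gives -0.54 e on O7 in the reactant and -0.53 e on O7 at the transition state.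

Now the energies. The calculation gives a barrier above the reactant that comes to 71.5 kcal/mol. For the step as a whole it gives a reaction energy that comes to 9.6 kcal/mol. For the way back it gives a reverse barrier above the products' complex that comes to 62.0 kcal/mol.

That leaves us to go down the list, item by item. On the position of the transition state: the blind forecast that the transition state would be central holds: the saddle point is central. On the carbon-carbon bond: the blind forecast of 2.05 Å for C4-C5 at the transition state is 0.30 Å longer than the calculated value. On the carbon-oxygen bond that breaks: the forecast of 1.95 Å for O7-C8 is 0.09 Å shorter than the calculated value and counts as a hit. On the height: the blind forecast of 57.0 kcal/mol for the barrier lies 14.5 kcal/mol under the calculated value.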